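A methyl group and one hydrogen sit on the end carbon of the ketene, and a tert-butyl group and one hydrogen sit on the carbonyl carbon of the aldehyde. The whole reaction as drawn is `C[CH:1]=[C:9]=O.CC(C)(C)[CH:2]=[O:7]>>CC(C)(C)[C@@H:2]1[C@@H:1](C)[C:9](=O)[O:7]1`. C1 is that end carbon of the ketene, joined to its methyl group and double-bonded to C9. C9 is the central ketene carbon: it carries no hydrogen and no alkyl group, just a double bond to C1 and a double bond to its own oxygen. C2 is the aldehyde carbon, and O7 is double-bonded to it. Next to C2 stands the quaternary carbon of the tert-butyl group, with three methyl groups on it and no hydrogen.

Each partner brings one double bond to the reaction, C1-C9 from the ketene and C2-O7 from the aldehyde. The other double bond of the ketene, from C9 to its own oxygen, stays in place and becomes the carbonyl group of the product. The product as drawn is a four-membered ring with one oxygen in it and a carbonyl group on it. Going round it, the atoms run C2, C1, C9, O7 and back to C2. To get there, C1 must bond to C2 and O7 must bond to C9. The methyl group stays on C1 and the tert-butyl group stays on C2, so the two groups stand on neighbouring ring carbons, and both of those carbons are stereocentres as drawn. Nothing leaves: every atom of both reactants is in the product, and no hydrogen moves from one carbon to another. How high is the barrier for this pair?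

Energies are electronic, at B3LYP-D3(BJ)/def2-SVP; the barrier is counted from the complex of the two partners; each number in a solvent rests on single points at the gas-phase geometries and is set against the gas phase; 0.5 kcal/mol or less counts as about the same. For this pair closing the ring, the calculation gives a barrier of 24.5 kcal/mol in the gas phase. In the conductor-like model acetonitrile lowers the barrier by 2.1 kcal/mol and toluene lowers it by 1.1 kcal/mol. In SMD acetonitrile lowers the barrier by 2.5 kcal/mol and toluene lowers it by 1.3 kcal/mol. The conductor-like model and SMD lie within 0.5 kcal/mol of each other in the barrier, for each solvent. Charges are IAO charges. The labelled atoms are C1, the ketene carbon bearing the methyl group; C9, the central ketene carbon; C2, the aldehyde carbon bearing the tert-butyl group; and O7, the aldehyde oxygen: C1-C2 forms, C9-O7 forms, C1-C9 drops to a single bond and C2-O7 drops to a single bond. At the transition state the labelled atoms bear 0.13 e less charge, signs aside, than at the reactant end of the path. Take 100 steps computed alike whose labelled atoms bear over 0.10 e less charge, signs aside, at the transition state: acetonitrile in the conductor-like model lowers the barrier in 31 of them, leaves it about the same in 36 and raises it in 33; this step is among the 31 with the lower barrier; in SMD acetonitrile lowers this step's barrier.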